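For the step `O=c1o[cH:9][cH:7][cH:2][cH:5]1.O=[N+]([O-])/[CH:3]=[CH:6]/C1CC1>>O=C1O[C@@H:9]2[CH:7]=[CH:2][C@H:5]1[C@H:6](C1CC1)[C@H:3]2[N+](=O)[O-]`, which bonds are made and which are lost, what stands on each side, and what margin belongs to a further step of its class? The bonds C5-C6 and C9-C3 have to be made, and the drawing shows no bond between two atoms that is lost outright. The step drawn here, read from left to right, is a Diels-Alder reaction of a 2-pyrone with an alkene. On the left stands the pyrone, a six-membered ring of five carbons and one oxygen, in which the ring oxygen is bonded to a carbonyl carbon as in a cyclic ester. Its other four ring carbons each carry one hydrogen and run in the order C9, C7, C2, C5 from the ring oxygen to the carbonyl carbon. Beside it stands a nitroalkene, drawn as its trans isomer: C3 carries the nitro group and one hydrogen, C6 carries a cyclopropyl group and one hydrogen, and a double bond joins C3 and C6. The new bond C5-C6 links the ring carbon next to the carbonyl carbon to the carbon with the cyclopropyl group, and the new bond C9-C3 links the ring carbon next to the ring oxygen to the carbon with the nitro group. On the right stands a single molecule, a bicyclic lactone with C9 and C5 as bridgeheads and three bridges of two atoms each: the ring oxygen with the carbonyl carbon, C7 with C2, and C3 with C6. C7-C9 and C5-C2 each drop to a single bond, C2-C7 rises to a double bond, and C6-C3 drops to a single bond. C9, C5, C6 and C3 are stereocentres in the product as drawn, each with one hydrogen. The geometries come from B3LYP-D3(BJ)/def2-SVP and stay the same at both levels; reaction energies are differences between the separate, relaxed molecules of the two sides; the comparison is of electronic energies in the gas phase. This step's reaction energy is -24.0 kcal/mol at B3LYP-D3(BJ)/def2-SVP and -15.7 kcal/mol at B3LYP-D3(BJ)/def2-TZVP; that is a shift of +8.3 kcal/mol. Over 317 counted steps of this class, the shift has a median of +7.0 kcal/mol, eight of ten from +6.2 kcal/mol to +8.4 kcal/mol; among those counted, this step lies inside that span. With a further step of this class in hand, add 7.0 kcal/mol to the value at B3LYP-D3(BJ)/def2-SVP, and the result estimates its reaction energy at B3LYP-D3(BJ)/def2-TZVP; the margin is 1.4 kcal/mol, as far as that span reaches from the median; the margin tells how well the one level can stand in for the other in this class, not how accurate either is. On this step: -24.0 kcal/mol plus 7.0 kcal/mol gives -17.0 kcal/mol, against -15.7 kcal/mol at B3LYP-D3(BJ)/def2-TZVP, 1.3 kcal/mol away, inside the margin. B3LYP-D3(BJ)/def2-TZVP puts this step's reaction energy too high: on the same geometries ωB97M-V/def2-TZVP gives -29.4 kcal/mol.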